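`c1ccc([C@@H](NC(=O)OC(C)(C)C)[C:4]([N:9]2[C@@H:3]([CH2:8][O:5][CH2:1][CH2:7]2)[C:6](Nc2ccc(cc2)C#Cc2c(-c3c(ccc(C)c3)O)nn(c2)C)=O)=[O:2])cc1`

This molecule strings its rings along one chain. A phenol ring bearing a methyl group is bonded directly to a pyrazole ring, an alkyne leads from the pyrazole to a benzene ring, and an amide runs from that benzene ring through C6 to C3 of a morpholine ring. The morpholine N9 carries the carbonyl carbon C4, and the carbon next to C4 holds a phenyl ring and a carbamate. Here is the drawing: `c1ccc([C@@H](NC(=O)OC(C)(C)C)[C:4]([N:9]2[C@@H:3]([CH2:8][O:5][CH2:1][CH2:7]2)[C:6](Nc2ccc(cc2)C#Cc2c(-c3c(ccc(C)c3)O)nn(c2)C)=O)=[O:2])cc1`. You asked how much energy this morpholine needs to get out of its chair. The moving part is the ring C3-C8-O5-C1-C7-N9. No bond forms or breaks: this is a morpholine ring moving out of its chair. The chair is the one in which C6 on C3 is equatorial, and a chair stands at the start and a twist-boat at the end. The origin of both geometries and energies is OrbMol v2 (a neural network potential).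

The forecaster first judged the acylated N9 nearly flat, held in line with the acyl plane by its partial double bond to C4. That corner and the short carbon–oxygen bonds around O5 made the chair seem softer than in cyclohexane. The start geometry then mattered most: with C6 equatorial on C3, the carboxamide seemed to press against O2 or the bulky group on C4, making this the less comfortable chair. Leaving it, the forecaster reasoned, would rotate C6 out of the amide plane and release strain, lowering both the barrier and the end energy relative to the start. The anilide hydrogen might touch O5 or O2, while the remote groups were taken to add only noise. The forecast therefore put the barrier somewhat below the usual value and the twist-boat only a modest height above the start.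

Counting starts at the starting form, with gas-phase electronic energy. The calculation yields a 9.1 kcal/mol barrier. One initial conformer stands behind the barrier. The guess for the barrier, 8.5 kcal/mol, was 0.6 kcal/mol too low. The second minimum sits 4.0 kcal/mol above the first. The twist-boat then faces a return barrier of 5.1 kcal/mol. For end minus start the guess was 3.5 kcal/mol, 0.5 kcal/mol too low. The potential approximates ωB97M-V in def2-TZVPD. The total pucker of the ring reads 0.58 Å at the top, against 0.59 Å in the chair and 0.79 Å in the twist-boat. The angle sum at N9 goes from about 350° in the chair to 350° at the top and to about 350° in the twist-boat, and the departure from flat about N9-C4 is about 20° at the top. Other ways out of this chair, and the other chair, were not computed.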